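Take the bonds that have to be made and broken in `O=[C:4]([N:2]=[N+:1]=[N-:9])[C:7]1(c2cc(F)cc(F)c2)CC1>>[N:9]#[N:1].O=[C:4]=[N:2][C:7]1(c2cc(F)cc(F)c2)CC1`: C7-N2 forms, C7-C4 breaks and N2-N1 breaks. So two bonds go and one comes. What does that do to the molecule? Read the left side with me. C4 is a carbonyl carbon, bonded to the oxygen, to N2 and to C7. N2 opens a chain of three nitrogens, N2, N1 and N9, with a formal plus charge on N1 and a formal minus charge on N9: you are looking at an acyl azide. And C7, what does it carry? C7 is a member of a three-membered carbon ring, and it also bears a phenyl ring with two fluorines, both meta to C7. Look at the bonds inside those two rings: you find none of them among the bonds that change. The three-membered ring and the aryl group stay on C7 from left to right. Now the right side. Where has C7 gone? It is bonded to N2, the neighbour of C4, and C4 is still bonded to N2 and to the oxygen. That is the isocyanate `O=[C:4]=[N:2][C:7]1(c2cc(F)cc(F)c2)CC1`, a chain of oxygen, C4 and N2 joined by two double bonds. C4-N2 rises to a double bond. What remains of the azide? N1 and N9 leave as the nitrogen molecule `[N:9]#[N:1]`: N1-N9 rises to a triple bond. Count the formal charges and you find a plus and a minus on the left, and none on the right. All five bond changes belong to one step, with one saddle point between the acyl azide and the two products. How high is that saddle point?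

Energies are electronic, at B3LYP-D3(BJ)/def2-SVP; the barrier is counted from the minimum at the reactant end of the path; each number in a solvent rests on single points at the gas-phase geometries and is set against the gas phase; 0.5 kcal/mol or less counts as about the same. For this rearrangement the calculation finds a barrier of 37.4 kcal/mol in the gas phase. The conductor-like model lowers the barrier by 0.5 kcal/mol in acetonitrile and lowers it by 0.3 kcal/mol in toluene: both count as about the same as in the gas phase. SMD raises the barrier by 0.1 kcal/mol in acetonitrile and raises it by 0.2 kcal/mol in toluene: both count as about the same as in the gas phase. Between the conductor-like model and SMD the barrier differs most for acetonitrile: by 0.6 kcal/mol, SMD's being the higher. Charges are IAO charges. The labelled atoms are C7, the ring carbon that bears the aryl group, C4, the carbonyl carbon, and N2, N1 and N9, the azide nitrogens; at them C7-N2 forms, C7-C4 breaks, N2-N1 breaks, C4-N2 rises to a double bond and N1-N9 rises to a triple bond. At the transition state the labelled atoms bear 0.41 e less charge, signs aside, than at the reactant end of the path. Take 100 steps computed alike whose labelled atoms bear over 0.10 e less charge, signs aside, at the transition state: acetonitrile in the conductor-like model lowers the barrier in 31 of them, leaves it about the same in 36 and raises it in 33; this step is among the 36 with about the same barrier; in SMD acetonitrile leaves this step's barrier about the same. On the same geometries the more reliable ωB97M-V/def2-TZVP gives this step a gas-phase barrier of 29.7 kcal/mol.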